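`CCC[N-:9]/[N+:4](C)=[N:5]/C.Cl[C:6]#[CH:1]>>CCC[N:9]1[N:4](C)[N:5](C)[C:6](Cl)=[CH:1]1`

`C/[N:5]=[N+:4](\C)[N-:9]c1ccccc1.Cl[C:6]#[CH:1]>>C[N:5]1[N:4](C)[N:9](c2ccccc2)[CH:1]=[C:6]1Cl`

Taken from left to right as drawn, the one reaction is a 1,3-dipolar cycloaddition of an azimine to an alkyne and so is the other.

The single change between the two structures is the group on N9: the propyl member carries a propyl group there, the phenyl member a phenyl group. In both members the left-hand side holds two separate molecules. One is an open-chain azimine, the nitrogen chain N9, N4, N5, with a negative formal charge on N9, a positive formal charge on N4, a double bond between N4 and N5, and a methyl group on each of N4 and N5. The other is an alkyne with a triple bond C6-C1, chlorine on C6 and hydrogen on C1. The right-hand side holds one neutral molecule with a ring of five atoms: N9, N4, N5, C6 and C1. It has two bonds that the left-hand side has not: N5-C6 forms and N9-C1 forms. N5-N4 drops to a single bond, C6-C1 drops to a double bond, and the two formal charges are gone. The varied group sits directly on N9, an atom whose bonds change: on the left-hand side at the negatively charged end of the nitrogen chain, on the right-hand side on the ring atom bonded to C1 and N4.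

A difference of 1.0 kcal/mol or less is too close to call; above that, the lower reaction energy is the more negative or less positive one; neither the kind of energy nor the level changes: each number is an electronic reaction energy at B3LYP-D3(BJ)/def2-SVP; the same structures, those optimised in the gas phase, are used in both media; both reaction energies are defined alike: the difference between the separate, relaxed molecules of the two sides, with the left-hand side subtracted.

The propyl member has a reaction energy of -59.2 kcal/mol in the gas phase, the phenyl member one of -61.5 kcal/mol, so that the phenyl member lies 2.3 kcal/mol lower.

In a conductor-like polarizable continuum model of toluene the reaction energy of the propyl member is -56.7 kcal/mol and that of the phenyl member -59.2 kcal/mol: the phenyl member is lower in reaction energy by 2.5 kcal/mol.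

On paper, the phenyl member's reaction forwards and the propyl member's backwards add up to an exchange, whose energy is the phenyl member's reaction energy less the propyl member's.

As the medium changes, the propyl member's reaction energy shifts by +2.5 kcal/mol, the phenyl member's by +2.3 kcal/mol; the difference reads -2.3 kcal/mol in the gas phase and -2.5 kcal/mol in the conductor-like model of toluene and so changes by 0.2 kcal/mol.

Within the class (570 counted pairs from 377 reactions), signs aside, the median is 3.7 kcal/mol for a reaction energy's shift and 0.8 kcal/mol for a difference's change, and 1.7 kcal/mol bounds the change in eight pairs out of ten; a lower member can be named in the gas phase in 447 pairs: in the conductor-like model of toluene the same member is lower in 423, the other in none, and the call is too close in 24; that count includes this pair.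

In the case of one more pair from this class, carry the difference in the gas phase over unchanged; eight times out of ten the difference in the conductor-like model of toluene lies within 1.7 kcal/mol of that; of the 447 ranked pairs the ranking survives in 423; one reaction energy alone shifts by 3.7 kcal/mol in the median, at least double the 0.8 kcal/mol of a difference; the counts compare one setting with the other and give no verdict on the continuum model.

This pair: a change of 0.2 kcal/mol in the difference, within the 1.7 kcal/mol that covers eight pairs in ten; the phenyl member stays the lower member, in the gas phase and in the conductor-like model of toluene.

How often such an estimate holds was counted on some computed cases of the class; for further cases it may hold less often.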